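Start with the drawing: `COC[C@@H]1C[C@H:7]2[CH:5]=[CH:2][C@:4]1(C(=O)OC)[C:1](=O)[O:9]2>>COC[C@@H]1C[CH:7]=[CH:5][CH:2]=[C:4]1C(=O)OC.O=[C:1]=[O:9]`. As drawn, from left to right, this step is a retro-Diels-Alder loss of carbon dioxide from the bicyclic adduct of a 2-pyrone and an alkene. C4 carries a methyl ester group and has three further carbon neighbours: C1, C2 and the ring carbon that holds the methoxymethyl group. C7 carries one hydrogen, and its neighbours are O9, C5 and a ring methylene. C1 is a carbonyl carbon joined to C4 and O9, so C1 and O9 make up a two-atom lactone bridge between C4 and C7 in `COC[C@@H]1C[C@H:7]2[CH:5]=[CH:2][C@:4]1(C(=O)OC)[C:1](=O)[O:9]2`. C2 and C5 each hold one hydrogen and share the one carbon-carbon double bond of the reactant. The products are `COC[C@@H]1C[CH:7]=[CH:5][CH:2]=[C:4]1C(=O)OC`, a six-membered carbon ring with two carbon-carbon double bonds, and carbon dioxide, `O=[C:1]=[O:9]`. Two bonds break: C4-C1 and C7-O9. C1 leaves with O9 and its carbonyl oxygen, and O9-C1 rises to a double bond. C2-C5 drops to a single bond. C4-C2 rises to a double bond, which puts the ester group on an alkene carbon of the new ring. C5-C7 rises to a double bond as well, and C7 keeps its one hydrogen as an alkene carbon next to the ring methylene. Barriers are told in electronic energy, at B3LYP-D3(BJ)/def2-SVP; nothing was optimised in a solvent model: the gas-phase geometries are kept, and the energy in such a model is computed on them as they are; a barrier is counted from the reactant at its lowest located minimum. The barrier of this step is 28.7 kcal/mol in the gas phase, 28.3 kcal/mol in a conductor-like polarizable continuum model of toluene: the change of medium shifts the barrier by -0.4 kcal/mol. In the class as counted, 400 steps, the barrier shifts by a median of -0.9 kcal/mol, in eight of ten steps by -1.2 kcal/mol to -0.3 kcal/mol; this step is one of the counted; it lies within that span. As for a further step of this class, to get the barrier in the conductor-like model of toluene, take 0.9 kcal/mol off the one in the gas phase; the margin on that is 0.6 kcal/mol (so far does the span reach from its median); the margin is as wide as the shift scatters in the class and says nothing of a model's accuracy; at 0.6 kcal/mol the margin is over half of the median's 0.9 kcal/mol: the rule says which way the barrier shifts rather than how far. Worked through for this step, 28.7 kcal/mol less 0.9 kcal/mol equals 27.8 kcal/mol; computed in the conductor-like model of toluene, the barrier is 28.3 kcal/mol; the gap, 0.5 kcal/mol, lies inside the margin; with nothing taken off the gap would be 0.4 kcal/mol: on this step the rule does worse than leaving the barrier as it is. On the same geometries the more reliable ωB97M-V/def2-TZVP gives this step a gas-phase barrier of 35.9 kcal/mol.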